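A: Start with what is drawn. The reactant `O=C[C@H]1[CH2:6][O:4]1` is a three-membered ring of one oxygen and two carbons. One ring carbon carries the aldehyde group. The other ring carbon, C6, is a methylene end bonded to O4 and to the hydrogens H6a and H6b.

B: And the products?

A: They are `[H][H]` and `O=C[C@H]1[C-:6]=[O+:4]1`. C6-H6a breaks, C6-H6b breaks, and H6a-H6b forms. The ring stays closed. In the drawing, C6 ends with a formal negative charge and O4 with a formal positive one.

B: Both hydrogens leave the same carbon, then. What would one expect from that alone?

A: The forecaster reasoned that two strong bonds to hydrogen would be traded for a single new bond and a divalent carbon. It expected donation from the lone pair on O4 to recover part of the cost. The aldehyde group was thought to be a spectator. The forecaster concluded that the product should lie very high in energy.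

B: How did it get from there to a barrier?

A: The forecaster assumed that the reverse step would need almost no activation, so the forward barrier should stand only slightly above the reaction energy. From the same argument it inferred that the transition state would look like the products and would come late.

B: And the sequence of events?

A: The forecaster pictured one hydrogen swinging out, so that C6-H6a would weaken before H6a-H6b closes. It expected a single saddle with no intermediate, a path in one stage.

B: Then let us walk the path. I need conventions before any value.

A: On energies, unless something else is named, an energy here is an electronic energy at B3LYP-D3(BJ)/def2-SVP in the gas phase, and a barrier is counted from the minimum at the reactant end of the path. For the bonds, by bond order is meant the Wiberg bond order in the IAO basis, by charge the IAO charge.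

B: Where do the three atoms C6, H6a and H6b stand at the start of the stretch?

A: Look at the two bonds from C6 to hydrogen and the gap between the hydrogens: 1% into the stretch of the path in which the bonds change, the electronic energy at B3LYP-D3(BJ)/def2-SVP in the gas phase stands at 62.2 kcal/mol above the minimum at the reactant end of the path; H6a-H6b is 1.46 Å long (bond order 0.01), C6-H6a is 1.10 Å long (0.90), C6-H6b is 1.35 Å long (0.85).

B: Next I want the top. Where is it on that stretch?

A: In the calculation, the transition state lies at 32% of the stretch of the path in which the bonds change. Regarding its position, the blind forecast that the transition state would be late does not hold: judged by how far the bond changes have come, the transition state is early.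

B: How high is it?

A: The climb comes out as a barrier of 89.0 kcal/mol in electronic energy above the minimum at the reactant end of the path at B3LYP-D3(BJ)/def2-SVP in the gas phase. A single point on the same geometry yields a barrier of 92.4 kcal/mol in electronic energy above the minimum at the reactant end of the path at ωB97M-V/def2-TZVP//B3LYP-D3(BJ)/def2-SVP in the gas phase.

B: And against the number committed to beforehand?

A: The blind forecast of 95.0 kcal/mol for the barrier in electronic energy above the minimum at the reactant end of the path at B3LYP-D3(BJ)/def2-SVP in the gas phase came out 6.0 kcal/mol too high.

B: Now the two bonds the sequence question is about. How do they compare at the saddle?

A: There, C6-H6a and H6a-H6b are about equally far along at the transition state. Turning to the sequence along the path: the blind forecast that C6-H6a would change before H6a-H6b along the path stays open: the calculation does not settle it.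

B: Move beyond the saddle. What should I look at?

A: The same three distances, now on the product side of the top: 75% into the stretch of the path in which the bonds change, the electronic energy at B3LYP-D3(BJ)/def2-SVP in the gas phase stands at 76.9 kcal/mol above the minimum at the reactant end of the path; H6a-H6b is 0.84 Å long (bond order 0.80), C6-H6a is 1.68 Å long (0.18), C6-H6b is 2.29 Å long (0.15). At this level, the drop from the top already shows that the reverse step needs more activation than the forecaster assumed.

B: One thing remains, whether all of this is one event.

A: As to the shape of the path, the blind forecast that the path would run in one stage holds: along the path the bonds change in one stage.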